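`C[C:2](=[O:6])[C:8](c1cccnc1)=[C:1]=[O:7].[CH2:5]=[O:3]>>C[C:2]1=[C:8](c2cccnc2)[C:1](=[O:7])[O:3][CH2:5][O:6]1`

`CC(C)C[C:8]([C:2](C)=[O:6])=[C:1]=[O:7].[CH2:5]=[O:3]>>CC(C)C[C:8]1=[C:2](C)[O:6][CH2:5][O:3][C:1]1=[O:7]`

Taken from left to right as drawn, the one reaction is a [4+2] cycloaddition of an alpha-oxoketene with a carbonyl compound to a 1,3-dioxin-4-one and so is the other.

The 3-pyridyl member and the isobutyl member share their partner and their reacting atoms. The left-hand side of each holds two separate molecules. One is formaldehyde, with C5 double-bonded to O3. The other has C8 at its centre: C8 is double-bonded to C1, C1 is double-bonded to O7, and C8 also carries an acetyl group, whose carbonyl carbon C2 is double-bonded to O6. The right-hand side of each holds one molecule with a six-membered ring. Its ring runs C2, C8, C1, O3, C5, O6 and back to C2.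

Two bonds form in each member, O6-C5 and C1-O3, and they close that ring. O6-C2, C8-C1 and C5-O3 each drop to a single bond, and C2-C8 rises to a double bond.

The one group that is changed stands on C8: a 3-pyridyl ring in the 3-pyridyl member, an isobutyl chain in the isobutyl member. On both sides it sits directly on an atom whose bonds change, and that atom is next to C1, one end of the new C1-O3 bond.

Gas phase and electronic energy are common to the four reaction energies; at neither level is a structure relaxed again: reactants and products stand as optimised at B3LYP-D3(BJ)/def2-SVP; two reaction energies within 1.0 kcal/mol of each other are too close to call; otherwise the more negative one is named as the lower; right-hand side less left-hand side, taken between the separate, relaxed molecules of the two sides: that is either member's reaction energy.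

Taken at B3LYP/def2-SVP, the reaction energy is -33.7 kcal/mol in the 3-pyridyl member's case and -31.9 kcal/mol in the isobutyl member's; the 3-pyridyl member's reaction energy is the lower of the two, by 1.8 kcal/mol.

The 3-pyridyl member has a reaction energy of -38.4 kcal/mol at B3LYP-D3(BJ)/def2-SVP, the isobutyl member one of -36.8 kcal/mol; the two differ by 1.6 kcal/mol, with the 3-pyridyl member the lower.

The isobutyl member's reaction energy less the 3-pyridyl member's equals the energy of an exchange on paper, in which the isobutyl member's reaction runs forwards and the 3-pyridyl member's backwards.

As the level changes, the 3-pyridyl member's reaction energy shifts by -4.7 kcal/mol, the isobutyl member's by -4.9 kcal/mol; the difference between the two changes by 0.2 kcal/mol, from +1.8 kcal/mol to +1.6 kcal/mol.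

The count for this class covers 824 pairs built from 468 reactions: a reaction energy shifts by 5.6 kcal/mol in the median, a difference by 0.5 kcal/mol (sizes only); eight in ten differences change by 1.1 kcal/mol at most; of 568 pairs with a lower member at B3LYP/def2-SVP, that member is still the lower at B3LYP-D3(BJ)/def2-SVP in 499, the other one in 1, and the call is too close in 68; that count includes this pair.

If the pair is a new one of this class, no correction is applied: the difference at B3LYP/def2-SVP is taken over at B3LYP-D3(BJ)/def2-SVP, and eight times out of ten that misses by 1.1 kcal/mol or less; in 499 of the 568 ranked pairs the lower member stays the same; for a single reaction energy the median shift is 5.6 kcal/mol, two times the difference's 0.5 kcal/mol or more; what is measured is the change of level, not the error of either level.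

This pair's own difference changes by 0.2 kcal/mol between the two settings, within the rule's 1.1 kcal/mol; at B3LYP/def2-SVP as at B3LYP-D3(BJ)/def2-SVP, the lower reaction energy belongs to the 3-pyridyl member.

How often such an estimate holds was counted on some computed cases of the class; for further cases it may hold less often.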